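What does this step make and break among its named atoms, and what does the calculation give for it?

In `c1c[n:8]ccc1C1CCC1` the reacting atom N8 is the nitrogen of a six-membered pyridine ring, with a ring carbon on each side of it and a hydrogen on neither count of its own, and a cyclobutyl group stands on the ring carbon para to it. In `C[C:7](=[O:9])[O:4][OH:6]` O6 carries H6 and is bonded to O4; O4 is bonded to C7, and C7 bears a double bond to O9 and a methyl group. The product side holds `c1c[n+:8]([O-:6])ccc1C1CCC1` and `C[C:7]([OH:9])=[O:4]`. The step drawn here, read from left to right, is an oxidation of a pyridine at nitrogen to its N-oxide by a peracid.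

Two bonds are new on the product side, N8-O6 and H6-O9. Two bonds are gone, O6-H6 and O6-O4. O6 passes from O4 to N8, and H6 passes from O6 to O9. In the N-oxide, N8 has three bonded neighbours, its two ring carbons and O6, and it bears a formal positive charge. O6 has N8 as its one neighbour and bears a formal negative charge. Neither atom carries a formal charge in the reactants. The remainder of the peracid becomes acetic acid. C7-O9 drops to a single bond, and O4-C7 rises to a double bond. In the acetic acid O9 is the hydroxyl oxygen and O4 the carbonyl oxygen.

The energies are electronic, in the gas phase; the geometries come from B3LYP-D3(BJ)/def2-SVP and stay the same at both levels; a reaction energy is the difference between the separate, relaxed molecules of the two sides. At B3LYP-D3(BJ)/def2-SVP this step's reaction energy is -25.6 kcal/mol; at B3LYP-D3(BJ)/def2-TZVP it is -24.7 kcal/mol, a shift of +0.9 kcal/mol. Over 58 counted steps of this class, the shift has a median of +0.9 kcal/mol, eight of ten from +0.8 kcal/mol to +1.5 kcal/mol; among those counted, this step lies inside that span. For a further step in this class, the estimate of the reaction energy at B3LYP-D3(BJ)/def2-TZVP is the value at B3LYP-D3(BJ)/def2-SVP plus 0.9 kcal/mol, allowing 0.6 kcal/mol, as far as that span reaches from the median; that margin is on the change of level alone. Worked on this step, -25.6 kcal/mol plus 0.9 kcal/mol makes -24.7 kcal/mol: the value at B3LYP-D3(BJ)/def2-TZVP, to the tenth.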